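A careful reader starts with what the drawing itself commits to: `C[C:2](=[CH2:7])/[CH:11]=[CH:6]\[CH:9]=[CH:5]/[C:8](C(F)(F)F)=[CH2:3]>>C/[C:2]1=[CH:11]/[CH:6]=[CH:9]\[CH:5]=[C:8](\C(F)(F)F)[CH2:3][CH2:7]1`. C7 is a methylene end, and its neighbour C2 carries a methyl group. C3 is the other methylene end, and its neighbour C8 carries the trifluoromethyl group. Neither group sits on an atom of the new bond; each stands one atom away from it. Comparing the two sides, C7-C3 forms, so the ends of the chain join and a ring closes. The ring as drawn in the product holds eight carbons. Reading along the chain, C7-C2 drops to a single bond and C2-C11 rises to a double bond. C11-C6 drops to a single bond and C6-C9 rises to a double bond. C9-C5 drops to a single bond, C5-C8 rises to a double bond, and C8-C3 drops to a single bond.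

The drawing says nothing about energy. How high is the saddle point between these two ends? From which point is that height counted? Does it stay put when the method changes?

As drawn, from left to right, this step is an 8 pi electrocyclic ring closure of an octatetraene. The barrier is counted from the lowest conformer of the tetraene; the reactant end of the computed path is a coiled form of the chain that lies above that conformer, so a height counted from that end is smaller and is not the barrier of the reaction.

Which energy, then, is being quoted? A height means little until its terms are named. What follows is electronic energy at ωB97M-V/def2-TZVP on geometries from B3LYP-D3(BJ)/def2-SVP in the gas phase, with each barrier counted from the reactant at its lowest located minimum, wherever nothing else is named. On those terms, the step has a barrier of 7.8 kcal/mol at ωB97M-V/def2-TZVP//B3LYP-D3(BJ)/def2-SVP in the gas phase, in electronic energy, above the reactant at its lowest located minimum.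

Is that one number the barrier, or one value among several? A fair test holds the structures still and changes only the method. Keeping the structures of the saddle point and of the minima on both sides as B3LYP-D3(BJ)/def2-SVP gave them, the barrier in electronic energy above the reactant at its lowest located minimum in the gas phase is 4.9 kcal/mol at B3LYP-D3(BJ)/def2-SVP, 8.4 kcal/mol at B3LYP/6-31G(d), 7.7 kcal/mol at M06-2X/def2-TZVP, 4.5 kcal/mol at PBE0-D3(BJ)/def2-TZVP and 7.8 kcal/mol at ωB97M-V/def2-TZVP.

What does each change amount to, measured from the method that supplied the geometries? Take the comparisons one at a time. For the first, in electronic energy in the gas phase, the change from B3LYP-D3(BJ)/def2-SVP to B3LYP/6-31G(d)//B3LYP-D3(BJ)/def2-SVP raises the barrier, counted from the reactant at its lowest located minimum, by 3.5 kcal/mol. For the second, in electronic energy in the gas phase, the change from B3LYP-D3(BJ)/def2-SVP to M06-2X/def2-TZVP//B3LYP-D3(BJ)/def2-SVP raises the barrier, counted from the reactant at its lowest located minimum, by 2.8 kcal/mol. For the third, in electronic energy in the gas phase, the change from B3LYP-D3(BJ)/def2-SVP to PBE0-D3(BJ)/def2-TZVP//B3LYP-D3(BJ)/def2-SVP moves the barrier, counted from the reactant at its lowest located minimum, by 0.4 kcal/mol: the two values count as about the same.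

One question remains: where does the step lead?

The step has a reaction energy of -26.7 kcal/mol at ωB97M-V/def2-TZVP//B3LYP-D3(BJ)/def2-SVP in the gas phase, in electronic energy, between the minima at the two ends of the path. It also has a reaction energy of -24.6 kcal/mol at B3LYP-D3(BJ)/def2-SVP in the gas phase, in electronic energy, between the minima at the two ends of the path.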